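Look at the two molecules as drawn, `N#C[C:8]#[N+:4][O-:5]` and `[CH2:6]=[C:1](COC)C(=O)OC`. On the nitrile oxide, C8 carries a cyano group and is joined to N4, which bears the oxide O5. On the alkene, C1 carries both a methyl ester and a methoxymethyl group, while C6 is a bare methylene end. What must happen? C8-C6 forms and O5-C1 forms, so a five-membered isoxazoline closes, `COC[C@:1]1(C(=O)OC)[CH2:6][C:8](C#N)=[N:4][O:5]1`, with C1 as a quaternary carbon next to the ring oxygen.

How high would you put the barrier, with nothing but these drawings? The forecaster reasoned that the cyano group makes the dipole electron-poor while the ester does the same to the alkene, so that the orbital matching should be only moderate. It thought that the quaternary centre made at C1 should push the barrier above that of a simple terminal alkene. It expected the early transition state of such cycloadditions to keep the climb in check. For the reaction energy, the forecaster argued that two sigma bonds bought with pi bonding should release a great deal, and that the lost conjugation between ester and alkene should take something back.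

Now a convention, said once: energies are given in electronic energy at ωB97M-V/def2-TZVP//B3LYP-D3(BJ)/def2-SVP in the gas phase, unless something else is named, and a barrier is counted from the separated molecules. For this saddle point the calculation gives a barrier of 11.5 kcal/mol in electronic energy above the separated molecules at ωB97M-V/def2-TZVP//B3LYP-D3(BJ)/def2-SVP in the gas phase. Against that number, the blind forecast of 14.5 kcal/mol for the barrier in electronic energy above the separated molecules at ωB97M-V/def2-TZVP//B3LYP-D3(BJ)/def2-SVP in the gas phase lies 3.0 kcal/mol over the calculated value. And the drop to the product? The blind forecast of -42.0 kcal/mol for the reaction energy in electronic energy between the separate, relaxed molecules of the two sides at ωB97M-V/def2-TZVP//B3LYP-D3(BJ)/def2-SVP in the gas phase lies 9.9 kcal/mol over the calculated value.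

Which other numbers can be called the barrier of this same saddle point? Take the kind of energy. Going from electronic energy to electronic energy with zero-point energy at B3LYP-D3(BJ)/def2-SVP in the gas phase moves the barrier, counted from the separated molecules, by 0.4 kcal/mol, which counts as about the same. Going from electronic energy to enthalpy at B3LYP-D3(BJ)/def2-SVP in the gas phase moves the barrier, counted from the separated molecules, by 0.0 kcal/mol, which counts as about the same. Free energy is another matter: going from electronic energy to free energy (harmonic, 1 atm) at B3LYP-D3(BJ)/def2-SVP in the gas phase raises the barrier, counted from the separated molecules, by 11.2 kcal/mol. With the low modes treated separately you get a barrier of 23.7 kcal/mol in free energy (low modes after Grimme, 1 atm) above the separated molecules at ωB97M-V/def2-TZVP//B3LYP-D3(BJ)/def2-SVP in the gas phase. The standard state of a free energy for dissolved species fixes every species at unit molar concentration in place of unit pressure. On that footing the calculation has a barrier of 21.8 kcal/mol in free energy (low modes after Grimme, 1 M) above the separated molecules at ωB97M-V/def2-TZVP//B3LYP-D3(BJ)/def2-SVP in the gas phase.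

What do other levels say? Keeping the structures of the saddle point and of the minima on both sides as B3LYP-D3(BJ)/def2-SVP gave them, the barrier in electronic energy above the separated molecules in the gas phase is 8.1 kcal/mol at B3LYP-D3(BJ)/def2-SVP, 13.6 kcal/mol at B3LYP/6-31G(d), 12.0 kcal/mol at ωB97X-D/6-311+G(d,p) and 11.5 kcal/mol at ωB97M-V/def2-TZVP. Finally the medium: going from the gas phase to the SMD (solvation model based on density) continuum model of acetonitrile at B3LYP-D3(BJ)/def2-SVP, in electronic energy, moves the barrier, counted from the separated molecules, by 0.1 kcal/mol, which counts as about the same, and going from the gas phase to the SMD (solvation model based on density) continuum model of toluene at B3LYP-D3(BJ)/def2-SVP, in electronic energy, moves the barrier, counted from the separated molecules, by 0.8 kcal/mol, which counts as about the same.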